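Start with the drawing: `CC/[CH:1]=[CH:3]/[C:8](C)=[CH2:6].O=[N+]([O-])[CH:7]=[CH2:5]>>CC[C@@H:1]1[CH:3]=[C:8](C)[CH2:6][CH2:5][C@H:7]1[N+](=O)[O-]`. On the four-carbon stretch of the first molecule, C1 carries an ethyl group, C8 carries a methyl group, C3 sits between them with only a hydrogen, and C6 is a bare methylene end. On the second molecule, C7 carries the nitro group and C5 is a methylene end. The step drawn here, read from left to right, is a Diels-Alder reaction. Two bonds form, C6-C5 and C1-C7, and they close a six-membered ring. C8-C3 rises to a double bond, C6-C8 and C3-C1 each drop to a single bond, and C5-C7 drops to a single bond as well. In the product, the carbon with the ethyl group is bonded directly to the carbon with the nitro group, and the methyl group stays on the ring double bond. The saddle point in this calculation is the exo one, with the reacting atoms in a ring of six.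

When I plan a reaction I want one figure for the climb, and a barrier is easy to quote carelessly. How high is it, and how far does the figure move when the method changes? Before any figure, the terms of the quote: unless something else is named, an energy here is an electronic energy at ωB97M-V/def2-TZVP on geometries from B3LYP-D3(BJ)/def2-SVP in the gas phase and a barrier is counted from the separated molecules. On those terms the step has a 13.0 kcal/mol barrier at ωB97M-V/def2-TZVP//B3LYP-D3(BJ)/def2-SVP in the gas phase, in electronic energy, above the separated molecules.

Now swap the method. Keeping the structures of the saddle point and of the minima on both sides as B3LYP-D3(BJ)/def2-SVP gave them, the barrier in electronic energy above the separated molecules in the gas phase is 4.5 kcal/mol at B3LYP-D3(BJ)/def2-SVP, 12.0 kcal/mol at M06-2X/def2-TZVP, 6.1 kcal/mol at PBE0-D3(BJ)/def2-TZVP, 9.0 kcal/mol at ωB97X-D/def2-SVP and 13.0 kcal/mol at ωB97M-V/def2-TZVP. Three of those figures deserve a line each. With B3LYP-D3(BJ)/def2-SVP as the reference, M06-2X/def2-TZVP//B3LYP-D3(BJ)/def2-SVP gives a barrier, counted from the separated molecules, that is 7.5 kcal/mol higher, in electronic energy in the gas phase. Next, with B3LYP-D3(BJ)/def2-SVP as the reference, PBE0-D3(BJ)/def2-TZVP//B3LYP-D3(BJ)/def2-SVP gives a barrier, counted from the separated molecules, that is 1.6 kcal/mol higher, in electronic energy in the gas phase. Last, with B3LYP-D3(BJ)/def2-SVP as the reference, ωB97X-D/def2-SVP//B3LYP-D3(BJ)/def2-SVP gives a barrier, counted from the separated molecules, that is 4.5 kcal/mol higher, in electronic energy in the gas phase.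

Where does the step lead? The step shows a reaction energy of -44.2 kcal/mol at ωB97M-V/def2-TZVP//B3LYP-D3(BJ)/def2-SVP in the gas phase, in electronic energy, between the minima at the two ends of the path. The path has a reaction energy of -41.0 kcal/mol at B3LYP-D3(BJ)/def2-SVP in the gas phase, in electronic energy, between the minima at the two ends of the path.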